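A: On seeing `Clc1cc(Cl)cc(N(C[C:9]#[CH:4])Cc2cc([nH][nH]2)=O)c1.[N:5](=[N+:2]=[N-:7])Cc1ccc(cc1)F>>c1c([nH][nH]c1=O)CN(c1cc(Cl)cc(c1)Cl)C[c:9]1[n:5](Cc2ccc(cc2)F)[n:2][n:7][cH:4]1`, the forecaster thought that both new bonds should form in a single step, with no metal involved.

B: As drawn, the step is a cycloaddition of an azide to a terminal alkyne that gives the 1,5-triazole.

A: C4 is the terminal carbon of the substrate and C9 is its internal alkyne carbon. N5 carries the fluorobenzyl group and N7 is the terminal nitrogen of the azide. The drawn product has the new bonds C4-N7 and C9-N5.

B: What did the forecaster have to work with?

A: The forecaster saw the structures, the changing bonds, the method and the questions, but no number.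

B: How did it rate the two partners?

A: The forecaster judged the alkyne unactivated. The forecaster reasoned that a methylene group would insulate the amine nitrogen from the alkyne. It reasoned that the dichlorophenyl ring would weaken that nitrogen as a donor. The forecaster expected neither partner to gain much from frontier orbital polarization.

B: What should the barrier be made of, then?

A: The forecaster reasoned that it should be mainly the cost of bending the azide and the alkyne. It expected an extra cost where the two substituted termini meet. The forecaster concluded with one figure for the barrier.

B: And the two forming bonds?

A: The forecaster expected C4-N7 to be the shorter at the saddle point, with the terminal nitrogen meeting the CH carbon. It expected C9-N5 to be the longer, with substituents on both atoms.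

B: Now the calculation. What stands behind it?

A: Behind energies and coordinates stands OrbMol v2 (a neural network potential). The potential was trained to match ωB97M-V with def2-TZVPD. A small network taught on like steps at the potential's target DFT level corrected geometries and energies alike. Barriers are counted from the complex of the two partners, as gas-phase electronic energy.

B: How large is the barrier?

A: The calculation finds a barrier that comes to 23.0 kcal/mol. The blind guess of 24.0 kcal/mol for the barrier proved 1.0 kcal/mol too high. Just one starting conformer and arrangement of the partners was followed.

B: And the overall energy change?

A: The step comes out with a reaction energy of -68.8 kcal/mol between the two end minima.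

B: What do the new bonds look like in the product?

A: The product shows C4-N7 of length 1.36 Å in the path's last minimum and C9-N5 measuring 1.35 Å at the end of the path.

B: And the bonds at the transition state?

A: Charges and Wiberg bond orders are from GFN2-xTB. The new bonds show a C4-N7 bond order of 0.29 in the transition structure and a C9-N5 bond order of 0.25.

B: What of the bonds inside the two partners?

A: The alkyne part has a C4-C9 bond order of 2.58. The azide part has an N5-N2 bond order of 1.46 beside an N2-N7 bond order of 2.07.

B: Now the lengths of the forming bonds at the saddle point.

A: The computed structure shows a C4-N7 separation of 2.12 Å at the saddle point. The guess of 2.12 Å for C4-N7 turned out right to the printed digit.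

B: And the other one?

A: Its partner comes with C9-N5 at 2.13 Å at the saddle point. The forecast of 2.24 Å for C9-N5 turned out 0.11 Å too long.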